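`CC(=O)[C:6](C)=[N+:8]=[N-:2].CS(=O)(=O)[C:1]#[N:4]`

Which bonds have to be made and which have to be broken among C6, N8, N2, N4 and C1 in `CC(=O)[C:6](C)=[N+:8]=[N-:2].CS(=O)(=O)[C:1]#[N:4]>>CC(=O)[C@@:6]1(C)[N:8]=[N:2][N:4]=[C:1]1S(C)(=O)=O`? The step drawn here, read from left to right, is a 1,3-dipolar cycloaddition of a diazo compound to a cyano group. The left side holds two molecules. One is the diazo compound: C6 carries a methyl group and an acetyl group and is double-bonded to N8, which is double-bonded in turn to the end nitrogen N2, with the formal plus charge on N8 and the formal minus charge on N2. The other is a cyano compound: C1 is triple-bonded to N4, and its one other neighbour is the sulfur of a methylsulfonyl group. The right side holds one molecule, a five-membered ring running C6, N8, N2, N4, C1 in that order, with no formal charges. Two new bonds appear there: C6-C1 forms between the two carbons, and N2-N4 forms between the two outer nitrogens. As drawn, no pair of bonded atoms comes apart. C6-N8 drops to a single bond, and C1-N4 is drawn triple on the left and double on the right. In the ring, C6 has four different neighbours and is drawn as one mirror form. Both levels are run on one set of geometries, from B3LYP-D3(BJ)/def2-SVP; a reaction energy is the difference between the separate, relaxed molecules of the two sides; electronic energies in the gas phase are used throughout. This step's reaction energy is -17.4 kcal/mol at B3LYP-D3(BJ)/def2-SVP and -9.4 kcal/mol at B3LYP-D3(BJ)/def2-TZVP: a shift of +8.0 kcal/mol. For this class (64 counted steps), the shift has a median of +4.6 kcal/mol, eight of ten from +3.6 kcal/mol to +6.8 kcal/mol; this step, not one of those counted, lies over that span. For a further step of this class, its reaction energy at B3LYP-D3(BJ)/def2-SVP plus 4.6 kcal/mol stands for the one at B3LYP-D3(BJ)/def2-TZVP, give or take 2.2 kcal/mol (how far that span reaches from its median); the margin tells how well the one level can stand in for the other in this class, not how accurate either is. For this step the rule yields -17.4 kcal/mol plus 4.6 kcal/mol, that is -12.8 kcal/mol; the value computed at B3LYP-D3(BJ)/def2-TZVP is -9.4 kcal/mol; the two values lie 3.4 kcal/mol apart, outside the margin; if the 4.6 kcal/mol is left out, the gap comes to 8.0 kcal/mol. B3LYP-D3(BJ)/def2-TZVP puts this step's reaction energy too high: on the same geometries ωB97M-V/def2-TZVP gives -17.6 kcal/mol.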